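`C=[C-:4][C@H](C=O)[C:3]#[NH+]`

A: Begin with the ring in which the bond changes: at the saddle point the reacting atoms form a ring of three, made of C3, C4 and the carbon that joins them.
B: Show me the starting structure.
A: It is `C=[C-:4][C@H](C=O)[C:3]#[NH+]`. C4 carries the formal negative charge and a double bond to a terminal methylene end. C3 is triply bonded to a protonated nitrogen. The carbon between them also bears the aldehyde group.
B: And only one bond changes?
A: One bond, C3-C4, forms. The result is `[H]/N=[C:3]1\C(C=O)[C:4]1=C`, where the nitrogen is drawn doubly bonded to C3 and the formal charges are gone.
B: Where do the geometries come from?
A: The saddle point and the minima on both sides were optimised at B3LYP-D3(BJ)/def2-SVP; the other levels are single points on those structures.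
B: Then my questions are these. How high is the barrier at the level of the geometries? Which way does it move at each other level, and by how much?
A: A convention before any value: energies are given in electronic energy at B3LYP-D3(BJ)/def2-SVP in the gas phase, unless something else is named, and a barrier is counted from the minimum at the reactant end of the path.
B: Start with the dispersion term.
A: Here, at B3LYP-D3(BJ)/def2-SVP, in electronic energy, the D3(BJ) dispersion term moves the barrier, counted from the minimum at the reactant end of the path, by 0.5 kcal/mol, which counts as about the same.
B: Next, the change of level with the other basis set.
A: In the calculation, going from B3LYP-D3(BJ)/def2-SVP to M06-2X/def2-TZVP//B3LYP-D3(BJ)/def2-SVP, in electronic energy in the gas phase, lowers the barrier, counted from the minimum at the reactant end of the path, by 4.7 kcal/mol.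
B: And the remaining level?
A: For that one, going from B3LYP-D3(BJ)/def2-SVP to ωB97M-V/def2-TZVP//B3LYP-D3(BJ)/def2-SVP, in electronic energy in the gas phase, lowers the barrier, counted from the minimum at the reactant end of the path, by 3.8 kcal/mol.
B: Now the barriers themselves, level by level.
A: For the closure, keeping the structures of the saddle point and of the minima on both sides as B3LYP-D3(BJ)/def2-SVP gave them, the barrier in electronic energy above the minimum at the reactant end of the path in the gas phase is 9.3 kcal/mol at B3LYP-D3(BJ)/def2-SVP, 8.8 kcal/mol at B3LYP/def2-SVP, 4.6 kcal/mol at M06-2X/def2-TZVP and 5.4 kcal/mol at ωB97M-V/def2-TZVP.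
B: What about the energy between the two minima?
A: The optimised minima yield a reaction energy of -41.2 kcal/mol in electronic energy between the minima at the two ends of the path at B3LYP-D3(BJ)/def2-SVP in the gas phase.
B: And the single points?
A: The dispersion-free single point comes out as a reaction energy of -42.0 kcal/mol in electronic energy between the minima at the two ends of the path at B3LYP/def2-SVP//B3LYP-D3(BJ)/def2-SVP in the gas phase.
B: Go on.
A: Then comes a reaction energy of -45.5 kcal/mol in electronic energy between the minima at the two ends of the path at M06-2X/def2-TZVP//B3LYP-D3(BJ)/def2-SVP in the gas phase.
B: The closing entry?
A: It is a reaction energy of -44.9 kcal/mol in electronic energy between the minima at the two ends of the path at ωB97M-V/def2-TZVP//B3LYP-D3(BJ)/def2-SVP in the gas phase.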